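`C/[N:3]=[C:4](\CC#N)[O:7][c:2]1ccccc1>>C[N:3]([C:4](CC#N)=[O:7])[c:2]1ccccc1`

`C/[N:3]=[C:4](\C(F)(F)F)[O:7][c:2]1ccccc1>>C[N:3]([C:4](C(F)(F)F)=[O:7])[c:2]1ccccc1`

One class holds both reactions shown: taken from left to right as drawn, either one is a Chapman rearrangement.

The cyanomethyl member and the trifluoromethyl member share one reacting core of four labelled atoms: C2, a carbon of the phenyl ring, and O7, C4 and N3, with a methyl group on N3. The left-hand side of each reaction is an imidate: C4 carries O7 by a single bond and N3 by a double bond, and O7 links C4 to the phenyl ring at C2. The right-hand side of each reaction is an amide: N3 carries the methyl group, C4 and the phenyl ring, the ring being attached through C2, and O7 is the carbonyl oxygen on C4. In both reactions C2-N3 forms and C2-O7 breaks. Between atoms that stay bonded, C4-N3 drops to a single bond and O7-C4 rises to a double bond. The one group that is changed is the substituent on C4: in the cyanomethyl member a methylene carbon bearing a cyano group, in the trifluoromethyl member a carbon bearing three fluorine atoms. On each side this group stands directly on C4, an atom whose bonds change, and next to N3 and O7 with C4 between. C2 lies beyond O7 on the left-hand side and beyond N3 on the right-hand side.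

Two reaction energies within 1.0 kcal/mol of each other are too close to call; otherwise the more negative one is named as the lower; only the kind of energy changes; level and medium stay B3LYP-D3(BJ)/def2-SVP and the gas phase; either member's reaction energy is a difference between the reactant and the product, each at its lowest located minimum: right-hand side less left-hand side; structures are not part of the comparison: reactants and products are those of B3LYP-D3(BJ)/def2-SVP, and so are the harmonic frequencies; free energy is meant at 298.15 K, with each molecule as an ideal gas at 1 atm. In electronic energy the reaction energy of the cyanomethyl member is -23.1 kcal/mol and that of the trifluoromethyl member -21.7 kcal/mol: a difference of 1.4 kcal/mol, and the cyanomethyl member lies lower. For the reaction energy in free energy the calculation returns -21.2 kcal/mol for the cyanomethyl member and -20.8 kcal/mol for the trifluoromethyl member; the two differ by 0.4 kcal/mol: too close to call. The trifluoromethyl member's reaction energy less the cyanomethyl member's equals the energy of an exchange on paper, in which the trifluoromethyl member's reaction runs forwards and the cyanomethyl member's backwards. As the kind of energy changes, the cyanomethyl member's reaction energy shifts by +1.9 kcal/mol, the trifluoromethyl member's by +0.9 kcal/mol; the difference was +1.4 kcal/mol and becomes +0.4 kcal/mol: a change of 1.0 kcal/mol. For this class the count runs over 178 pairs, which draw on 132 reactions: by size, reaction energies shift by 1.0 kcal/mol in the median and differences change by 0.5 kcal/mol; eight in ten differences change by no more than 0.9 kcal/mol; a lower member is named in electronic energy in 67 pairs; in free energy that member stays lower in 55, gives way in none, and the call is too close in 12; this pair is one of the pairs counted for the class. If a pair is a new one of this class, take the difference as it stands in electronic energy and use that value in free energy: eight pairs out of ten stay within 0.9 kcal/mol; the ranking is kept in 55 of 67 ranked pairs; one reaction energy alone shifts by 1.0 kcal/mol in the median, at least double the 0.5 kcal/mol of a difference; the 0.9 kcal/mol reflects how the differences scatter, not how accurate the harmonic treatment is. For this pair the rule is off by 1.0 kcal/mol, a miss outside the 0.9 kcal/mol that covers eight pairs in ten; and a ranking is possible in electronic energy (the cyanomethyl member lower) but not in free energy.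

How often such an estimate holds was counted on some computed cases of the class; for further cases it may hold less often.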